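Here are the bonds that change in `Clc1cc[c:7](=[O:1])[nH:5]n1.[OH2:9]>>Clc1cc[c:7]([OH:1])[n:5]n1.[OH2:9]`: H5-O9 forms, O1-H9 forms, H5-N5 breaks and O9-H9 breaks. The step drawn here, read from left to right, is a tautomerisation by a 1,3-proton shift over one relay molecule. Partner A is `[O:1]=[c:7]1ccc(Cl)n[nH:5]1`, which bears O1, H5, N5 and C7, and partner B is `[OH2:9]`, which bears H9 and O9.

Now read the drawing with me. Partner A is a six-membered ring with two adjacent nitrogens and a chlorine on a ring carbon. In that ring, C7 carries O1 by a double bond and is joined to N5, which carries H5. On the right-hand side, C7-O1 drops to a single bond. You can see that O9 must take H5 and give up H9. Is that one motion or several? How far has each bond got at the saddle point? And which partner pays for the change of shape?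

Take the path. The path runs in one stage, and the calculation finds a single imaginary frequency of 1200i cm-1 at its saddle point. What are the distances there? The optimised structure has H5-O9 at 1.14 Å and O1-H9 at 1.33 Å and H5-N5 at 1.41 Å and O9-H9 at 1.13 Å at the transition state. For scale, you start from an H5-N5 distance of 1.03 Å at the reactant end of the path and an O9-H9 distance of 0.98 Å.

How far has each bond come? To measure that, by bond order is meant the Wiberg bond order in the IAO basis, by charge the IAO charge, at B3LYP-D3(BJ)/ma-def2-SVP (with p functions on hydrogen). Keep the two hydrogens apart as you read on. On the H5 side, H5-O9 stands at 63% of its change in bond order at the transition state, and H5-N5 stands at 62% of its change in bond order. On the H9 side, O1-H9 stands at 41% of its change in bond order, and O9-H9 stands at 40% of its change in bond order. Which of the two new bonds has come further? H5-O9 is further along than O1-H9 at the transition state. Does each hydrogen's pair of bonds move as a unit? Along the path H5-O9 and H5-N5 change together, and along the path O1-H9 and O9-H9 change together. Where does the saddle point lie between the two ends? The saddle point is central, and the four forming and breaking bonds have made 51% of their change in bond order on average at the transition state.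

Which partner gives electrons? Partner B has given up 0.12 e of charge at the transition state, and partner A has taken up 0.12 e of charge at the transition state.

Now for the energy. What follows is electronic energy at ωB97M-V/def2-TZVP on geometries from B3LYP-D3(BJ)/ma-def2-SVP (with p functions on hydrogen) in a conductor-like polarizable continuum model of water, with each barrier counted from the separated molecules, wherever nothing else is named; the geometries were optimised in that medium too. How high is the climb? The calculation arrives at a barrier of 13.2 kcal/mol in electronic energy above the separated molecules at ωB97M-V/def2-TZVP//B3LYP-D3(BJ)/ma-def2-SVP (with p functions on hydrogen) in a conductor-like polarizable continuum model of water. What does it cost to bend each partner into shape? The electronic distortion energy of partner B at B3LYP-D3(BJ)/ma-def2-SVP (with p functions on hydrogen) in a conductor-like polarizable continuum model of water, 12.1 kcal/mol, is smaller than that of partner A, 42.3 kcal/mol. For the parts of the climb, the 42.3 kcal/mol of electronic energy to distort partner A, the 12.1 kcal/mol of electronic energy to distort partner B and the electronic interaction energy of -42.5 kcal/mol between them add up to the barrier of 11.9 kcal/mol in electronic energy above the separated molecules at B3LYP-D3(BJ)/ma-def2-SVP (with p functions on hydrogen) in a conductor-like polarizable continuum model of water.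

Where does the step end? It ends with a 6.4 kcal/mol reaction energy in electronic energy between the separate, relaxed molecules of the two sides at ωB97M-V/def2-TZVP//B3LYP-D3(BJ)/ma-def2-SVP (with p functions on hydrogen) in a conductor-like polarizable continuum model of water.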